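`C[C:9]1(C)[C:1](=O)[O:5][C@@H:8]1c1ccc(Br)cc1`

What sits at the reacting atoms before anything moves? The reactant is drawn with a four-membered ring. In that ring, C1 bears the carbonyl oxygen and is joined to O5, C8 bears one hydrogen and an aryl ring with bromine on it, and C9 bears two methyl groups. The reaction as drawn is `C[C:9]1(C)[C:1](=O)[O:5][C@@H:8]1c1ccc(Br)cc1>>C[C:9](C)=[C:1]=O.Brc1ccc([CH:8]=[O:5])cc1`. The step drawn here, read from left to right, is a [2+2] cycloreversion of a beta-lactone to a ketene and a carbonyl compound. The ring bonds C9-C8 and O5-C1 break, C9-C1 rises to a double bond, and C8-O5 rises to a double bond.

What should such a change cost? The forecaster reasoned that opening the four-membered ring would offset the cost of breaking two bonds. It expected the two methyl groups on C9 to ease the barrier somewhat. It pictured a fragmentation accessible by heating yet short of easy. The forecaster concluded that a ketene and an aldehyde should still lie above the closed ester.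

How high is the saddle point, and counted from where? Barriers are counted from the reactant at its lowest located minimum; unless something else is named they are given in electronic energy, in the gas phase, at ωB97M-V/def2-TZVP//B3LYP-D3(BJ)/def2-SVP. The calculation places the saddle point at a barrier of 60.1 kcal/mol in electronic energy above the reactant at its lowest located minimum at ωB97M-V/def2-TZVP//B3LYP-D3(BJ)/def2-SVP in the gas phase. The blind forecast of 38.0 kcal/mol for the barrier in electronic energy above the reactant at its lowest located minimum at ωB97M-V/def2-TZVP//B3LYP-D3(BJ)/def2-SVP in the gas phase was 22.1 kcal/mol too low.

What has to be checked next is the zero. Starting from the path's own end, the climb comes to a barrier of 60.1 kcal/mol in electronic energy above the minimum at the reactant end of the path at ωB97M-V/def2-TZVP//B3LYP-D3(BJ)/def2-SVP in the gas phase.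

Does that figure depend on the method, with the geometries kept fixed? On the geometries optimised at B3LYP-D3(BJ)/def2-SVP, the saddle point's and those of the minima on both sides, the barrier in electronic energy above the reactant at its lowest located minimum in the gas phase comes to 51.3 kcal/mol at B3LYP-D3(BJ)/def2-SVP, 50.4 kcal/mol at B3LYP/6-31G(d), 55.9 kcal/mol at PBE0-D3(BJ)/def2-TZVP and 60.1 kcal/mol at ωB97M-V/def2-TZVP. Two comparisons take the geometry's own level as their reference. For the first, in electronic energy in the gas phase, the change from B3LYP-D3(BJ)/def2-SVP to B3LYP/6-31G(d)//B3LYP-D3(BJ)/def2-SVP moves the barrier, counted from the reactant at its lowest located minimum, by 0.9 kcal/mol, which counts as about the same. For the second, in electronic energy in the gas phase, the change from B3LYP-D3(BJ)/def2-SVP to PBE0-D3(BJ)/def2-TZVP//B3LYP-D3(BJ)/def2-SVP raises the barrier, counted from the reactant at its lowest located minimum, by 4.6 kcal/mol.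

A sceptic asks next what a surrounding continuum does to the count. Going from the gas phase to a conductor-like polarizable continuum model of acetonitrile at B3LYP-D3(BJ)/def2-SVP, in electronic energy, moves the barrier, counted from the reactant at its lowest located minimum, by 1.0 kcal/mol, which counts as about the same. Next, going from the gas phase to the SMD (solvation model based on density) continuum model of acetonitrile at B3LYP-D3(BJ)/def2-SVP, in electronic energy, raises the barrier, counted from the reactant at its lowest located minimum, by 1.4 kcal/mol. Turning to the other medium, going from the gas phase to a conductor-like polarizable continuum model of toluene at B3LYP-D3(BJ)/def2-SVP, in electronic energy, moves the barrier, counted from the reactant at its lowest located minimum, by 0.6 kcal/mol, which counts as about the same. In turn, going from the gas phase to the SMD (solvation model based on density) continuum model of toluene at B3LYP-D3(BJ)/def2-SVP, in electronic energy, moves the barrier, counted from the reactant at its lowest located minimum, by 0.7 kcal/mol, which counts as about the same.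

One question remains: where does the step lead? The path ends with a 29.4 kcal/mol reaction energy in electronic energy between the minima at the two ends of the path at ωB97M-V/def2-TZVP//B3LYP-D3(BJ)/def2-SVP in the gas phase. It also carries a 24.8 kcal/mol reaction energy in electronic energy between the minima at the two ends of the path at B3LYP-D3(BJ)/def2-SVP in the gas phase. The step further carries a 34.1 kcal/mol reaction energy in electronic energy between the separate, relaxed molecules of the two sides at ωB97M-V/def2-TZVP//B3LYP-D3(BJ)/def2-SVP in the gas phase. The blind forecast of 6.0 kcal/mol for the reaction energy in electronic energy between the separate, relaxed molecules of the two sides at ωB97M-V/def2-TZVP//B3LYP-D3(BJ)/def2-SVP in the gas phase was 28.1 kcal/mol too low.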